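`COC(=O)CC[S:1]C.COC[CH2:9][Br:4]`

We start with what stands on the board. On the left, S1 carries a methyl group and a chain of two methylene groups that ends in the ester group. Its partner has Br4 on the methylene carbon C9, and the next carbon along bears the methoxy group. Here is the step as drawn: `COC(=O)CC[S:1]C.COC[CH2:9][Br:4]>>COC[CH2:9][S@+:1](C)CCC(=O)OC.[Br-:4]`. As drawn, from left to right, this step is a bimolecular alkylation of a sulfide by an alkyl halide to a sulfonium salt. Reading the two sides, we see that S1-C9 is the new bond and C9-Br4 breaks, so two neutral molecules go in and a sulfonium cation with a bromide anion comes out.

Before any number, we ask what a forecaster would say from these structures alone. The forecaster reasoned that the ester group sat too remote to influence the sulfur lone pairs much, and that S1 should behave like an ordinary dialkyl sulfide. The primary carbon C9 should accept attack from the back side, and bromide should leave well. The forecaster thought that the methoxy oxygen would pull electron density away and raise the barrier a little. The polar medium should lower the barrier by stabilising the charge that separates on the way up. The forecaster argued that the medium would stabilise both ions strongly, and that the step should end below the separated reactants.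

Now we want a number for the climb, and we fix our terms before writing one: what follows is electronic energy at ωB97M-V/def2-TZVP on geometries from B3LYP-D3(BJ)/ma-def2-SVP (with p functions on hydrogen) in a conductor-like polarizable continuum model of acetonitrile wherever nothing else is named, with each barrier counted from the separated molecules; the geometries were optimised in that medium too. For this saddle point the calculation gives a barrier in electronic energy above the separated molecules at ωB97M-V/def2-TZVP//B3LYP-D3(BJ)/ma-def2-SVP (with p functions on hydrogen) in a conductor-like polarizable continuum model of acetonitrile that comes to 20.1 kcal/mol. The blind forecast of 23.0 kcal/mol for the barrier in electronic energy above the separated molecules at ωB97M-V/def2-TZVP//B3LYP-D3(BJ)/ma-def2-SVP (with p functions on hydrogen) in a conductor-like polarizable continuum model of acetonitrile lies 2.9 kcal/mol over the calculated value.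

One saddle point can be quoted in several kinds of energy, and we go through them on the board one at a time. Zero-point energy is the vibrational energy a molecule keeps even in its lowest state, which a bare electronic energy leaves out. With that term in place we have a barrier in electronic energy with zero-point energy above the separated molecules at ωB97M-V/def2-TZVP//B3LYP-D3(BJ)/ma-def2-SVP (with p functions on hydrogen) in a conductor-like polarizable continuum model of acetonitrile that comes to 20.6 kcal/mol. Next on the board stands a barrier in enthalpy above the separated molecules at ωB97M-V/def2-TZVP//B3LYP-D3(BJ)/ma-def2-SVP (with p functions on hydrogen) in a conductor-like polarizable continuum model of acetonitrile that comes to 20.6 kcal/mol. The free energy line carries a barrier in free energy (harmonic, 1 atm) above the separated molecules at ωB97M-V/def2-TZVP//B3LYP-D3(BJ)/ma-def2-SVP (with p functions on hydrogen) in a conductor-like polarizable continuum model of acetonitrile that comes to 33.3 kcal/mol. Going from electronic energy to free energy (harmonic, 1 atm) at B3LYP-D3(BJ)/ma-def2-SVP (with p functions on hydrogen) in a conductor-like polarizable continuum model of acetonitrile raises the barrier, counted from the separated molecules, by 13.2 kcal/mol. Low modes after Grimme give us a barrier in free energy (low modes after Grimme, 1 atm) above the separated molecules at ωB97M-V/def2-TZVP//B3LYP-D3(BJ)/ma-def2-SVP (with p functions on hydrogen) in a conductor-like polarizable continuum model of acetonitrile that comes to 34.4 kcal/mol. Back with the harmonic treatment, a change of standard state brings us to a barrier in free energy (harmonic, 1 M) above the separated molecules at ωB97M-V/def2-TZVP//B3LYP-D3(BJ)/ma-def2-SVP (with p functions on hydrogen) in a conductor-like polarizable continuum model of acetonitrile that comes to 31.4 kcal/mol. The same change applied to the Grimme treatment leaves us with a barrier in free energy (low modes after Grimme, 1 M) above the separated molecules at ωB97M-V/def2-TZVP//B3LYP-D3(BJ)/ma-def2-SVP (with p functions on hydrogen) in a conductor-like polarizable continuum model of acetonitrile that comes to 32.5 kcal/mol.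

Now we hold the geometries still and change only the level at which the energy is taken. The barrier in electronic energy above the separated molecules in a conductor-like polarizable continuum model of acetonitrile, always with the saddle point and the minima on both sides as optimised at B3LYP-D3(BJ)/ma-def2-SVP (with p functions on hydrogen), comes to 13.2 kcal/mol at B3LYP-D3(BJ)/ma-def2-SVP (with p functions on hydrogen), 20.7 kcal/mol at M06-2X/def2-TZVP, 17.8 kcal/mol at PBE0-D3(BJ)/def2-TZVP and 20.1 kcal/mol at ωB97M-V/def2-TZVP.

Last, we ask where the step leads. The calculation has a reaction energy in electronic energy between the minima at the two ends of the path at ωB97M-V/def2-TZVP//B3LYP-D3(BJ)/ma-def2-SVP (with p functions on hydrogen) in a conductor-like polarizable continuum model of acetonitrile that comes to -10.6 kcal/mol. We also find a reaction energy in electronic energy between the minima at the two ends of the path at B3LYP-D3(BJ)/ma-def2-SVP (with p functions on hydrogen) in a conductor-like polarizable continuum model of acetonitrile that comes to -10.6 kcal/mol. We then write a reaction energy in electronic energy between the separate, relaxed molecules of the two sides at ωB97M-V/def2-TZVP//B3LYP-D3(BJ)/ma-def2-SVP (with p functions on hydrogen) in a conductor-like polarizable continuum model of acetonitrile that comes to -6.3 kcal/mol. The blind forecast of -8.0 kcal/mol for the reaction energy in electronic energy between the separate, relaxed molecules of the two sides at ωB97M-V/def2-TZVP//B3LYP-D3(BJ)/ma-def2-SVP (with p functions on hydrogen) in a conductor-like polarizable continuum model of acetonitrile lies 1.7 kcal/mol under the calculated value and counts as a hit.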